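`CC(=O)O[C:8]([CH:7]=[CH2:1])=[CH2:6].N#C[C:2]#[C:3]C#N>>CC(=O)O[C:8]1=[CH:7][CH2:1][C:2](C#N)=[C:3](C#N)[CH2:6]1`

`C1CC1[C:8]([CH:7]=[CH2:1])=[CH2:6].N#C[C:2]#[C:3]C#N>>N#C[C:2]1=[C:3](C#N)[CH2:6][C:8](C2CC2)=[CH:7][CH2:1]1`

The pair shown is made of two reactions of a single class: each time, from left to right as drawn, a Diels-Alder reaction with an alkyne as the dienophile.

The single change between the two structures is the group on C8: the acetoxy member has an acetoxy group there, joined through its single-bonded oxygen, and the cyclopropyl member has a cyclopropyl ring, joined through one ring carbon. On the left-hand side of each reaction stand two separate molecules. One is a diene, with double bonds C8-C6 and C1-C7 and the group on C8. The other is the alkyne, with a triple bond C2-C3 and a cyano group on each of C2 and C3. On the right-hand side stands one molecule, a six-membered ring of C1, C2, C3, C6, C8 and C7. In both members two new bonds form, C1-C2 and C6-C3. C2-C3 drops to a double bond, C8-C6 and C1-C7 each drop to a single bond, and C7-C8 rises to a double bond. No bond is lost outright. The changed group stands on C8 on both sides, an atom whose bonds change: a diene carbon on the left, a ring double-bond carbon on the right. C6, one end of a new bond, is next to C8, and C1, the other diene end, lies two bonds away through C7.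

The four numbers rest on the structures optimised at B3LYP-D3(BJ)/def2-SVP, on which the harmonic frequencies are computed at the same level; reaction energies are ranked with their signs, the more negative being the lower, and not ranked at 1.0 kcal/mol or less apart; neither the level nor the medium changes: each number is a reaction energy at B3LYP-D3(BJ)/def2-SVP in the gas phase; for both members the reaction energy is taken between the separate, relaxed molecules of the two sides, right-hand side less left-hand side; in the free energies the temperature is 298.15 K and each molecule is an ideal gas at 1 atm; where two molecules become one, the free motion of two is traded for vibration in one, and the entropy so lost puts the reaction energy in free energy above the electronic one. In electronic energy the reaction energy of the acetoxy member is -67.7 kcal/mol and that of the cyclopropyl member -68.9 kcal/mol: a difference of 1.2 kcal/mol, and the cyclopropyl member lies lower. In free energy, -51.4 kcal/mol is computed as the reaction energy of the acetoxy member, -53.3 kcal/mol as that of the cyclopropyl member: a difference of 1.9 kcal/mol, and the cyclopropyl member lies lower. Subtracting the acetoxy member's reaction energy from the cyclopropyl member's gives the energy of a formal exchange: the cyclopropyl member's reaction forwards, the acetoxy member's backwards. As the kind of energy changes, the acetoxy member's reaction energy shifts by +16.3 kcal/mol, the cyclopropyl member's by +15.6 kcal/mol: the difference goes from -1.2 kcal/mol to -1.9 kcal/mol, a change of 0.7 kcal/mol. For this class the count runs over 112 pairs, which draw on 157 reactions: the median sizes are 16.8 kcal/mol for the shift of a reaction energy and 0.4 kcal/mol for the change of a difference; in eight pairs out of ten the change stays at 0.7 kcal/mol or less; for the 92 pairs that can be ranked in electronic energy, the ranking in free energy is the same in 90, reversed in none and too close to call in 2; this pair was itself counted for the class. For a pair of the class that was not counted, the difference in free energy can be put equal to the one in electronic energy, a rule that is off by 0.7 kcal/mol or less eight times out of ten; of the 92 ranked pairs the ranking survives in 90; single reaction energies are shifted at least twice as much, 16.8 kcal/mol against 0.4 kcal/mol in the median; agreement between the two settings is counted; the accuracy of the harmonic treatment is a separate matter. The rule, applied to this pair, misses by 0.7 kcal/mol, within the 0.7 kcal/mol allowed; the cyclopropyl member stays the lower member, in electronic energy and in free energy.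

How often such an estimate holds was counted on some computed cases of the class; for further cases it may hold less often.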